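`O=[S:1]1(=O)[CH2:9][CH:7]=[CH:5][C:6](c2ccc(Cl)cc2)=[CH:4][CH2:10]1`

Start at the reacting atoms as drawn. S1 carries two oxygens, each drawn double-bonded, and its other two bonds go to the methylene carbons C9 and C10. Each of those carbons bears two hydrogens and no substituent. Next to C9 stands C7, next to C10 stands C4, and each of these bears one hydrogen. The para-chlorophenyl group sits on C6, which is bonded to C4 and C5. That aryl group stands two bonds from C10 and three bonds from C9, so the two sides of the sulfur are not alike.

The step as drawn is `O=[S:1]1(=O)[CH2:9][CH:7]=[CH:5][C:6](c2ccc(Cl)cc2)=[CH:4][CH2:10]1>>O=[S:1]=O.Clc1ccc(/[C:6](=[CH:5]/[CH:7]=[CH2:9])[CH:4]=[CH2:10])cc1`.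

The left-hand molecule, `O=[S:1]1(=O)[CH2:9][CH:7]=[CH:5][C:6](c2ccc(Cl)cc2)=[CH:4][CH2:10]1`, is a ring of seven atoms: S1, C9, C7, C5, C6, C4 and C10, with C10 bonded back to S1. Its two carbon-carbon double bonds are C7-C5 and C6-C4, joined through the single bond C5-C6. On the right stand `O=S=O`, which is sulfur dioxide, and `[CH2:9]=[CH:7]/[CH:5]=[C:6](\[CH:4]=[CH2:10])c1ccc(Cl)cc1`, an open chain of six carbons running C9, C7, C5, C6, C4, C10, with the aryl group still on C6.

As drawn, from left to right, this step is a cheletropic loss of sulfur dioxide from a 2,7-dihydrothiepine 1,1-dioxide to a hexa-1,3,5-triene whose middle double bond is cis along the chain.

Now the account of the bonds. Two bonds break: C9-S1 and C10-S1. They are alike in kind, each joining the sulfur to a methylene carbon. The sulfur leaves with both its oxygens. No new bond joins atoms that were apart, and the six carbons keep their sequence from C9 through to C10. What remains is a reshuffling of the double bonds along that chain. C9-C7 rises to a double bond. C5-C6 rises to a double bond. C4-C10 rises to a double bond. C7-C5 drops to a single bond, and C6-C4 drops to a single bond. So two double bonds in the ring turn into three double bonds in the chain. No hydrogen moves: C9 and C10 end as terminal methylene carbons, each still with its two hydrogens. In the triene, C6 carries the aryl group, the vinyl arm made of C4 and C10, and its double bond to C5. The chlorine and the aryl ring have no bond change drawn at all.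

Counted from the minimum at the reactant end of the path, the energies are electronic, at B3LYP-D3(BJ)/def2-SVP in the gas phase; how far a bond has come is measured by the share made of its change in Wiberg bond order from end to end of the path.

The barrier comes to 21.4 kcal/mol, the reaction energy to +4.1 kcal/mol.

The saddle point has C9-S1 at 2.24 Å (bond order 0.34) and C10-S1 at 2.53 Å (bond order 0.19).

64%: so far, on the mean, the two breaking bonds have come at the saddle point; over 106 steps of the class, computed alike, the median is 64%, and the middle eight tenths run from 59% to 67%: this step lies inside that span.

Cut in two at their median reaction energy, +12.3 kcal/mol, these steps part so: the less uphill half has its saddle points at a median of 63%, the other half at 65%: 2 points apart, the less uphill half the less far along, but step by step the tie is weak (a correlation of +0.47 between reaction energy and progress; under +0.50): in this class the two halves do not part clearly; this step is of the less uphill half.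

Beside two other classes computed alike, from the most downhill on, each with its median reaction energy and the median of how far the bonds have come at its saddle points: 231 steps of the kind a diimide reduction of an alkene: -71.4 kcal/mol, 21%; 237 steps of the kind a four-electron ring opening of a 2H-oxete: -27.4 kcal/mol, 49%; this step's own class, 106 steps: +12.3 kcal/mol, 64%.

In this step's class the bonds have come within 5 points of the class's median in eight of ten or more of the steps: so much to allow for on a next step of the class. With the geometries unchanged, a better level, ωB97M-V/def2-TZVP, gives this step a barrier of 38.5 kcal/mol and a reaction energy of +16.6 kcal/mol. At ωB97M-V/def2-TZVP the median reaction energy for this step's class would be about +22 kcal/mol in place of +12.3 kcal/mol.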